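The bonds to be made and broken are named by the atom labels of the reaction as drawn, `CO[C:5](=O)[C@:2]1(C)[CH:1]=[CH:3][CH:6]=[C:8]1C(F)(F)F>>CO[C:5](=O)[C@:8]1(C(F)(F)F)[C:2](C)=[CH:1][CH:3]=[CH:6]1`. As drawn, from left to right, this step is a [1,5]-sigmatropic shift of an acyl group around a cyclopentadiene ring. C5-C8 forms and C5-C2 breaks. C5 is the carbonyl carbon of the ester group, and it keeps its carbonyl oxygen and its methoxy group on both sides of the arrow. The reactant has a five-membered carbon ring, with C2, C1, C3, C6 and C8 in that order around it, closed by the single bond between C8 and C2. C2 is the ring atom with four single bonds: it bears the ester group through C5, a methyl group, and its ring neighbours C1 and C8. The two ring double bonds lie between C1 and C3 and between C6 and C8, with C6-C3 drawn single between them. C1, C3 and C6 each carry one hydrogen, and C8 carries a trifluoromethyl group. The atom that receives C5 is the ring neighbour of the atom that gives it up, and it is a doubly bonded carbon with the trifluoromethyl group on it. In the same step, C2-C1 rises to a double bond, C6-C3 rises to a double bond, C8-C6 drops to a single bond and C3-C1 drops to a single bond. The methyl group stays on C2 and the trifluoromethyl group stays on C8. The product is a cyclopentadiene in which C8 has four single bonds and bears the ester group and the trifluoromethyl group, and C2, now a doubly bonded ring carbon, bears the methyl group. Counted from the reactant at its lowest located minimum: electronic energies, gas phase, geometries from B3LYP-D3(BJ)/def2-SVP throughout. 33.1 kcal/mol at B3LYP-D3(BJ)/def2-SVP, 33.7 kcal/mol at B3LYP-D3(BJ)/def2-TZVP: this step's barrier moves by +0.6 kcal/mol between the two. Over 136 steps of the class, computed alike, that change has a median of +0.3 kcal/mol; its middle eight tenths run from -0.4 kcal/mol to +0.8 kcal/mol: this step lies inside that span. The class's median move, +0.3 kcal/mol, is small: what counts on a next step of this class computed alike is the allowance: the barrier at B3LYP-D3(BJ)/def2-SVP with the median added came within 0.7 kcal/mol of the barrier at B3LYP-D3(BJ)/def2-TZVP in eight of ten or more of these steps. For this step the sum is 33.4 kcal/mol and the barrier at B3LYP-D3(BJ)/def2-TZVP 33.7 kcal/mol: 0.3 kcal/mol apart, within the allowance; without the median added the miss is 0.6 kcal/mol; this step is one of the 136 steps counted.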